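`Fc1ccccc1/[CH:5]=[CH:3]/[CH2:4][B:8]1OCCO1`

What sits at the reacting atoms, read straight off the drawing: an aryl ring and one hydrogen on C5, one hydrogen on C3, two hydrogens and a boron ring on C4, as in `Fc1ccccc1/[CH:5]=[CH:3]/[CH2:4][B:8]1OCCO1>>Fc1ccccc1[C@@H:5]([CH:3]=[CH2:4])[B:8]1OCCO1`. As drawn, from left to right, this step is a 1,3-borotropic shift of an allylboron compound.

The reactant `Fc1ccccc1/[CH:5]=[CH:3]/[CH2:4][B:8]1OCCO1` is a chain of three carbons, C5, C3 and C4, capped at one end by the aryl ring and at the other by boron. C5 and C3 share the double bond, drawn trans. C4 is a methylene carbon, joined by single bonds to C3 and to B8. The aryl ring is a benzene ring with one fluorine, on the ring carbon next to the one that bears C5. B8 sits in a five-membered ring with two oxygens and two methylene carbons: each oxygen is bonded to B8, and the two carbons link the oxygens. B8 has three neighbours, those two oxygens and C4. The molecule carries no formal charge, and it is the only species on the left of the arrow.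

Four bonds change. B8-C5 forms. B8-C4 breaks. C4-C3 rises to a double bond. C3-C5 drops to a single bond. The boron ring, the aryl ring and the fluorine stand unchanged on both sides of the arrow.

New in the product `[CH2:4]=[CH:3][C@@H:5]([B:8]1OCCO1)c1ccccc1F`: C5 bears four different groups, namely hydrogen, the aryl ring, the boron ring and a vinyl group, and it is drawn as a stereocentre with one configuration. The new double bond ends in the methylene carbon C4.

In this class one molecule passes through the saddle point; level, geometries and harmonic frequencies: B3LYP-D3(BJ)/def2-SVP; an ideal gas, 298.15 K, 1 atm; barriers count from the reactant at its lowest located minimum. A Gibbs free energy of activation adds to the electronic barrier the changes in zero-point energy, thermal enthalpy and, times minus the temperature, entropy. The barrier goes from 41.8 kcal/mol in electronic energy to 44.0 kcal/mol in free energy: by +2.2 kcal/mol. The entropy term alone comes to +3.9 kcal/mol: a single molecule keeps its translation and nearly all its rotation on the way to the saddle point. 131 reactions counted for the class: a median correction of +2.8 kcal/mol, four in five between +1.4 kcal/mol and +4.1 kcal/mol; here it lies inside that range. Among these reactions a correction of +2.8 kcal/mol brought the electronic barrier to the one in free energy, within a margin of 1.4 kcal/mol, in at least four cases in five. Here: 41.8 kcal/mol plus 2.8 kcal/mol makes 44.6 kcal/mol, against 44.0 kcal/mol computed: 0.6 kcal/mol apart, inside the margin.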